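Two bonds have to break in `CN(C)[C@H]1C[C@H:5]2[CH:3]=[CH:4][C@@H:9]1[N:8]=[N:1]2>>CN(C)[C@H]1C[CH:5]=[CH:3][CH:4]=[CH:9]1.[N:1]#[N:8]`: C5-N1 and N8-C9. Two bridgeheads, C5 and C9, are joined by three bridges: N1-N8, C3-C4 and a two-carbon bridge that carries the dimethylamino group on the carbon next to C9. Across the step, C5-C3 rises to a double bond, C9-C4 rises to a double bond and C4-C3 drops to a single bond, while N1-N8 leaves as the triple bond of dinitrogen. What stays behind is a six-membered carbon ring that still bears the dimethylamino group.

The step drawn here, read from left to right, is a retro-Diels-Alder loss of dinitrogen from the bridged adduct of an azine and an alkene or allene.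

How high is the barrier of this step? Is that height a single number, or does it move with the kind of energy quoted? And what becomes of it when the same geometries are passed to other levels?

Here the level is ωB97M-V/def2-TZVP//B3LYP-D3(BJ)/def2-SVP in the gas phase, energies are told in electronic energy and a barrier is measured from the reactant at its lowest located minimum, save where something else is named. The calculation finds a 10.3 kcal/mol barrier at ωB97M-V/def2-TZVP//B3LYP-D3(BJ)/def2-SVP in the gas phase, in electronic energy, above the reactant at its lowest located minimum.

Zero-point energy is the vibrational energy that a molecule keeps even in the lowest level of each of its vibrations. With that term in place, the step has an 8.4 kcal/mol barrier at ωB97M-V/def2-TZVP//B3LYP-D3(BJ)/def2-SVP in the gas phase, in electronic energy with zero-point energy, above the reactant at its lowest located minimum. Enthalpy is the next kind, and here the step shows an 8.7 kcal/mol barrier at ωB97M-V/def2-TZVP//B3LYP-D3(BJ)/def2-SVP in the gas phase, in enthalpy, above the reactant at its lowest located minimum. The harmonic treatment then brings an 8.0 kcal/mol barrier at ωB97M-V/def2-TZVP//B3LYP-D3(BJ)/def2-SVP in the gas phase, in free energy (harmonic, 1 atm), above the reactant at its lowest located minimum. Under the other standard state, the same treatment brings an 8.0 kcal/mol barrier at ωB97M-V/def2-TZVP//B3LYP-D3(BJ)/def2-SVP in the gas phase, in free energy (harmonic, 1 M), above the reactant at its lowest located minimum. The treatment of the low modes is the next choice, and it yields an 8.1 kcal/mol barrier at ωB97M-V/def2-TZVP//B3LYP-D3(BJ)/def2-SVP in the gas phase, in free energy (low modes after Grimme, 1 atm), above the reactant at its lowest located minimum. Its counterpart under the other standard state is an 8.1 kcal/mol barrier at ωB97M-V/def2-TZVP//B3LYP-D3(BJ)/def2-SVP in the gas phase, in free energy (low modes after Grimme, 1 M), above the reactant at its lowest located minimum.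

What do other levels give on these same geometries? The barrier in electronic energy above the reactant at its lowest located minimum in the gas phase, always with the saddle point and the minima on both sides as optimised at B3LYP-D3(BJ)/def2-SVP, comes to 6.0 kcal/mol at B3LYP-D3(BJ)/def2-SVP, 5.5 kcal/mol at B3LYP/6-31G(d), 9.2 kcal/mol at M06-2X/6-311+G(d,p), 9.3 kcal/mol at M06-2X/6-31G(d) and 10.3 kcal/mol at ωB97M-V/def2-TZVP. Each of these values can be held against the level of the geometry itself. For the saddle point of this loss of dinitrogen, set against B3LYP-D3(BJ)/def2-SVP, B3LYP/6-31G(d)//B3LYP-D3(BJ)/def2-SVP moves the barrier, counted from the reactant at its lowest located minimum, by 0.5 kcal/mol: the two values count as about the same; both barriers are in electronic energy in the gas phase. The same reference serves for the next comparison, and set against B3LYP-D3(BJ)/def2-SVP, M06-2X/6-31G(d)//B3LYP-D3(BJ)/def2-SVP raises the barrier, counted from the reactant at its lowest located minimum, by 3.3 kcal/mol; both barriers are in electronic energy in the gas phase. On that reference once more, set against B3LYP-D3(BJ)/def2-SVP, M06-2X/6-311+G(d,p)//B3LYP-D3(BJ)/def2-SVP raises the barrier, counted from the reactant at its lowest located minimum, by 3.2 kcal/mol; both barriers are in electronic energy in the gas phase.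

The path ends at `CN(C)[C@@H]1C=CC=CC1` and `N#N`. The step has a -38.9 kcal/mol reaction energy at B3LYP-D3(BJ)/def2-SVP in the gas phase, in electronic energy, between the minima at the two ends of the path. It also has a -41.1 kcal/mol reaction energy at ωB97M-V/def2-TZVP//B3LYP-D3(BJ)/def2-SVP in the gas phase, in electronic energy, between the minima at the two ends of the path.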